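Bonds to make and break in `O=C(O)C[C:1](=[O:7])[OH:11].[O:8]=[CH:5][OH:10]>>O=C(O)C[C:1]([OH:7])=[O:11].[OH:8][CH:5]=[O:10]`: H11-O8 and O7-H10 form, H11-O11 and H10-O10 break. The step drawn here, read from left to right, is a tautomerisation by a 1,3-proton shift over a carboxylic acid. Strip the labels and both sides read `O=C(O)CC(=O)O` with `O=CO`; the labels are what tells the two sides apart.

Reading the drawing atom by atom: C1 carries O7 and O11, and C5 carries O8 and O10. H11 starts on O11 and ends on O8. H10 starts on O10 and ends on O7. That makes two hydrogens crossing between the two molecules, one in each direction. On the left partner, O7 starts as the double-bonded oxygen of C1 and O11 as the oxygen with the hydrogen; in the drawn product the roles are swapped. O11-C1 rises to a double bond and C1-O7 drops to a single bond. The partner around C5 does the same: C5-O10 rises to a double bond and O8-C5 drops to a single bond. The second acid group and the methylene carbon that links it to C1 are drawn alike on both sides, as is the hydrogen on C5. The drawing leaves two things open: where the transition state lies, and how the four bonds to H11 and H10 run relative to each other.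

Two conventions for everything below. What follows is electronic energy at B3LYP-D3(BJ)/ma-def2-SVP (with p functions on hydrogen) in a conductor-like polarizable continuum model of water wherever nothing else is named, with each barrier counted from the complex of the two partners; the geometries were optimised in that medium too. By bond order is meant the Wiberg bond order in the IAO basis, by charge the IAO charge.

The atoms to watch along the path are H11 and H10, each with the oxygen it starts on and the oxygen it heads for. 23% into the stretch of the path in which the bonds change, the electronic energy at B3LYP-D3(BJ)/ma-def2-SVP (with p functions on hydrogen) in a conductor-like polarizable continuum model of water stands at 1.6 kcal/mol above the complex of the two partners; H11-O8 is 1.46 Å long (bond order 0.23), O7-H10 is 1.46 Å long (0.23), H11-O11 is 1.03 Å long (0.63), H10-O10 is 1.03 Å long (0.63).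

Where does the transition state lie on the way of H11 from O11 to O8? The transition state lies at 50% of the stretch of the path in which the bonds change. And how far have the changes around H11 and H10 come at that point? Judged by how far the bond changes have come at the transition state, 50% on average (under 40% early, over 60% late), the transition state is central; the per cent of the stretch says where it lies on the way, which is another measure. The path runs in one stage.

How high is the barrier for moving H11 and H10? The calculation finds a barrier in electronic energy above the complex of the two partners at B3LYP-D3(BJ)/ma-def2-SVP (with p functions on hydrogen) in a conductor-like polarizable continuum model of water that comes to 5.9 kcal/mol. Next to it stands a barrier in electronic energy above the complex of the two partners at ωB97M-V/def2-TZVP//B3LYP-D3(BJ)/ma-def2-SVP (with p functions on hydrogen) in a conductor-like polarizable continuum model of water that comes to 6.9 kcal/mol.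

Do H11-O8 and O7-H10, the two bonds that form, change together or one after the other? Along the path H11-O8 and O7-H10 change together. And H11-O11 and H10-O10, the two that break? Along the path H11-O11 and H10-O10 change together. Where along the stretch does each of the four reach the midpoint of its change? H11-O8 reaches half of its change at 48% of the stretch of the path in which the bonds change, and O7-H10 reaches half of its change at 51% of that stretch. H11-O11 reaches half of its change at 49% of that stretch, and H10-O10 reaches half of its change at 52% of that stretch.

Now look again at H11 and H10, this time with O8 and O7 as their partners. 93% into the stretch of the path in which the bonds change, the electronic energy at B3LYP-D3(BJ)/ma-def2-SVP (with p functions on hydrogen) in a conductor-like polarizable continuum model of water stands at 1.0 kcal/mol above the complex of the two partners; H11-O8 is 1.02 Å long (bond order 0.65), O7-H10 is 1.02 Å long (0.65), H11-O11 is 1.52 Å long (0.20), H10-O10 is 1.53 Å long (0.20). The whole step comes to a 0.4 kcal/mol reaction energy in electronic energy between the minima at the two ends of the path at B3LYP-D3(BJ)/ma-def2-SVP (with p functions on hydrogen) in a conductor-like polarizable continuum model of water.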